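Two bonds have to be made in `C/[CH:6]=[CH:2]\[CH:1]=[CH2:8].COC(=O)C[CH:3]=[O:5]>>COC(=O)C[C@H:3]1[CH2:8][CH:1]=[CH:2][C@@H:6](C)[O:5]1`: C8-C3 forms, and C6-O5 forms. As drawn, from left to right, this step is a hetero-Diels-Alder reaction of a diene with a heterodienophile. The diene `[CH2:8]=[CH:1]/[CH:2]=[CH:6]\C` carries a methyl group on C6 and ends in a methylene group at C8. The heterodienophile `COC(=O)C[CH:3]=[O:5]` offers the carbon-oxygen double bond C3-O5, and C3 is joined through a methylene group to the ester group. Nothing in the drawing is severed outright, yet the bonding around the new ring has to be redistributed. C3-O5 drops to a single bond, C8-C1 drops to a single bond, and C2-C6 drops to a single bond. C1-C2 rises to a double bond. In the optimised transition state the reacting atoms form a ring of six atoms, and the shape is exo.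

Three questions are open. How high is the saddle point? How does that figure vary when the energy of the same structures is evaluated by other methods? Where does the step end? One saddle point can be quoted as several barriers, all of them correct. Throughout, energies are given in electronic energy at ωB97M-V/def2-TZVP//B3LYP-D3(BJ)/def2-SVP in the gas phase and a barrier is counted from the separated molecules, unless something else is named. On that footing, the climb to the saddle point is a 27.6 kcal/mol barrier in electronic energy above the separated molecules at ωB97M-V/def2-TZVP//B3LYP-D3(BJ)/def2-SVP in the gas phase.

The next variable is the level of theory alone. Keeping the structures of the saddle point and of the minima on both sides as B3LYP-D3(BJ)/def2-SVP gave them, the barrier in electronic energy above the separated molecules in the gas phase is 20.6 kcal/mol at B3LYP-D3(BJ)/def2-SVP, 27.9 kcal/mol at M06-2X/def2-TZVP, 27.7 kcal/mol at ωB97X-D/6-311+G(d,p), 29.3 kcal/mol at ωB97X-D/def2-TZVP and 27.6 kcal/mol at ωB97M-V/def2-TZVP. Each level can also be set beside the one that supplied the geometries. Set against B3LYP-D3(BJ)/def2-SVP, M06-2X/def2-TZVP//B3LYP-D3(BJ)/def2-SVP raises the barrier, counted from the separated molecules, by 7.3 kcal/mol; both barriers are in electronic energy in the gas phase. A second comparison runs the same way: set against B3LYP-D3(BJ)/def2-SVP, ωB97X-D/6-311+G(d,p)//B3LYP-D3(BJ)/def2-SVP raises the barrier, counted from the separated molecules, by 7.1 kcal/mol; both barriers are in electronic energy in the gas phase. A third pair remains: set against B3LYP-D3(BJ)/def2-SVP, ωB97X-D/def2-TZVP//B3LYP-D3(BJ)/def2-SVP raises the barrier, counted from the separated molecules, by 8.7 kcal/mol; both barriers are in electronic energy in the gas phase.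

The path ends at `COC(=O)C[C@H:3]1[CH2:8][CH:1]=[CH:2][C@@H:6](C)[O:5]1`, a six-membered ring of O5 and five carbon atoms, with the methyl group on C6, the ester-bearing side chain on C3, and the remaining double bond between C1 and C2. The calculation finds a reaction energy that comes to -27.4 kcal/mol in electronic energy between the minima at the two ends of the path at ωB97M-V/def2-TZVP//B3LYP-D3(BJ)/def2-SVP in the gas phase. The same path shows a reaction energy that comes to -24.2 kcal/mol in electronic energy between the minima at the two ends of the path at B3LYP-D3(BJ)/def2-SVP in the gas phase.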